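`CS[C:2]1=[CH:7][C@@H:5]2[C:4](=O)[O:1][C@H:3]1[CH:8]=[C:9]2C(F)(F)F>>O=[C:4]=[O:1].CS[c:2]1[cH:3][cH:8][c:9](C(F)(F)F)[cH:5][cH:7]1`

`O=[C:4]1[C@@H:5]2[C:9](C(F)(F)F)=[CH:8][C@H:3]([O:1]1)[C:2](C(F)(F)F)=[CH:7]2>>O=[C:4]=[O:1].FC(F)(F)[c:9]1[cH:5][cH:7][c:2](C(F)(F)F)[cH:3][cH:8]1`

Each of the two reactions drawn here, read from left to right, is a retro-Diels-Alder loss of carbon dioxide from the bicyclic adduct of a 2-pyrone and an alkyne.

The methylthio member and the trifluoromethyl member share one bicyclic lactone skeleton. Two bridgehead carbons, C3 and C5, each bear one hydrogen and are linked by three bridges of two atoms each. In the ester bridge, O1 sits on C3 and the carbonyl carbon C4 sits on C5. The second bridge is the double bond C9-C8, with C8 on C3 and C9 on C5, and C9 carries a trifluoromethyl group in both members. The third bridge is the double bond C7-C2, with C2 on C3 and C7 on C5. Two bonds break, C5-C4 and C3-O1, and no bond forms between atoms that were apart. O1-C4 rises to a double bond. The carbon ring through C2, C3, C8, C9, C5 and C7 becomes a benzene ring.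

The one group that is changed stands on C2: a methylthio group in the methylthio member, a trifluoromethyl group in the trifluoromethyl member. Neither breaking bond ends on C2. It is bonded directly to C3, which loses O1, and is separated from C5, which loses C4, by C7. The methylthio member gives carbon dioxide and a benzene with methylthio and trifluoromethyl groups para to each other; the trifluoromethyl member gives carbon dioxide and a benzene with two trifluoromethyl groups para to each other.

The barriers are given in electronic energy, all of them at B3LYP-D3(BJ)/def2-SVP; both media use one set of geometries, optimised in the gas phase; two barriers that lie 1.0 kcal/mol or less apart count as too close to call; the two barriers have the same kind of zero: the reactant at its lowest located minimum.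

In the gas phase one finds a barrier of 17.8 kcal/mol for the methylthio member and of 16.1 kcal/mol for the trifluoromethyl member: the two lie 1.7 kcal/mol apart, and the trifluoromethyl member has the lower barrier.

For the methylthio member the barrier in a conductor-like polarizable continuum model of toluene is 17.3 kcal/mol, for the trifluoromethyl member it is 16.0 kcal/mol; the gap is 1.3 kcal/mol, and the lower barrier is the trifluoromethyl member's.

Between the gas phase and the conductor-like model of toluene the two barriers move by -0.5 kcal/mol (the methylthio member) and -0.1 kcal/mol (the trifluoromethyl member): the gap (the trifluoromethyl member's barrier less the methylthio member's) goes from -1.7 kcal/mol to -1.3 kcal/mol and so moves by 0.4 kcal/mol.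

Among 329 counted pairs that 247 reactions of the class form, the same change of medium moves a barrier by 0.5 kcal/mol in the median and a pair's gap by 0.2 kcal/mol, sizes without sign; eight of ten gaps move by 0.4 kcal/mol or less; the order that is called in the gas phase, in 129 pairs, stands in the conductor-like model of toluene in 115, is turned round in none and is too close to call in 14; this pair is among those counted.

Should a further pair of this class come up, what the gap is in the gas phase serves as the estimate in the conductor-like model of toluene, and eight of ten stay within 0.4 kcal/mol of that; a single barrier is another matter: its median move, 0.5 kcal/mol, is at least twice the gap's, 0.2 kcal/mol; these numbers leave aside how near the continuum model comes to the truth.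

For this pair the gap's move is 0.4 kcal/mol: within the 0.4 kcal/mol that covers eight cases of ten; and the order stands: the lower barrier is the trifluoromethyl member's in the gas phase and in the conductor-like model of toluene.

How often such an estimate holds was counted on some computed cases of the class; for further cases it may hold less often.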